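In the reaction as drawn, `[CH3:4][OH:7].C[C:3](C)=[N:2]c1cccnc1>>[CH2:4]=[O:7].C[CH:3](C)[NH:2]c1cccnc1`, two methyl groups sit on C3 and a pyridine ring sits on N2, and C4 bears three hydrogens, H4 among them, beside O7, which bears H7. As drawn, from left to right, this step is an uncatalysed transfer of two hydrogens from an alcohol to an imine. On the left stand methanol, `[CH3:4][OH:7]`, and the imine `C[C:3](C)=[N:2]c1cccnc1`, in which C3 and N2 share a double bond. The pyridine ring is joined to N2 through a ring carbon that is separated from the ring nitrogen by one further ring carbon. On the right stand formaldehyde, `[CH2:4]=[O:7]`, and the amine `C[CH:3](C)[NH:2]c1cccnc1`. Two bonds are new on the product side: H4-C3 and H7-N2. Two are gone: H4-C4 and O7-H7. H4 passes from C4 to C3, and H7 passes from O7 to N2. C4-O7 rises to a double bond, and C3-N2 drops to a single bond. C4 ends with two hydrogens and O7 with none. C3 now bears the former H4 beside its two methyl groups and N2, and N2 bears the former H7 beside C3 and the ring. Both hydrogens leave directly bonded atoms of methanol and arrive on directly bonded atoms of the imine. Each reaction energy is taken between the separate, relaxed molecules of the two sides; one set of geometries, optimised at B3LYP-D3(BJ)/def2-SVP, serves both levels; all energies are electronic energies in the gas phase. At M06-2X/def2-TZVP this step's reaction energy is 1.3 kcal/mol; at ωB97M-V/def2-TZVP it is 0.3 kcal/mol; that is a shift of -1.0 kcal/mol. Over 168 counted steps of this class, the median shift is -1.2 kcal/mol and eight of ten fall between -1.6 kcal/mol and -0.9 kcal/mol; this step is among those counted and lies inside that span. On a further step of the class, the class's rule gives that step's reaction energy at ωB97M-V/def2-TZVP as the one at M06-2X/def2-TZVP less 1.2 kcal/mol; 0.4 kcal/mol is the margin (how far that span reaches from its median); what the margin covers is the shift's spread among the counted steps, not the error of either level. Worked on this step, 1.3 kcal/mol less 1.2 kcal/mol makes 0.1 kcal/mol; the value computed at ωB97M-V/def2-TZVP is 0.3 kcal/mol, a gap of 0.2 kcal/mol, inside the margin.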